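What barrier and what transition state does the step `N#Cc1cccc([C@H:5]2[CH2:1][C@@H:7]3[CH:11]=[CH:8][C@H:9]2[CH:6]=[CH:3]3)c1>>N#Cc1cccc([CH:5]=[CH2:1])c1.[cH:7]1[cH:11][cH:8][cH:9][cH:6][cH:3]1` have?

On seeing the structures, the forecaster reasoned that the two etheno bridges and their two bridgehead carbons would leave as benzene. The step drawn here, read from left to right, is a retro-Diels-Alder loss of an alkene from a bicyclooctadiene to an arene.

The answer starts from the drawing. In `N#Cc1cccc([C@H:5]2[CH2:1][C@H:7]3[CH:3]=[CH:6][C@@H:9]2[CH:8]=[CH:11]3)c1`, C7 and C9 are the two bridgeheads: C7 bonds to C1, C11 and C3, and C9 bonds to C5, C8 and C6. Three bridges join them. One runs through C11 and C8, with C11-C8 drawn double. A second runs through C3 and C6, with C6-C3 drawn double. The third is the saturated pair C1 and C5, where C1 is a methylene and C5 carries the aryl ring. That ring has its cyano group in the meta position, and neither the ring nor the cyano group takes part in the drawn bond changes. Two bonds break, C7-C1 and C9-C5. C5-C1 rises to a double bond in `C=Cc1cccc(C#N)c1`, and the six carbons C7, C11, C8, C9, C6 and C3 end up in `c1ccccc1`.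

The forecaster reasoned that the gain of this benzene ring would place the transition state on the reactant side of the path. The forecaster expected C9-C5 to stretch further than C7-C1. The forecaster argued that the aryl group on C5 would delocalize the partial radical or positive character developing there, whereas C1 as a bare methylene would have no such help. The forecaster judged that the meta cyano group would dampen this benefit slightly and would leave the ordering of the two bonds unchanged. For the barrier the forecaster reasoned from related ring systems that expel benzene, and it expected the aryl group on C5 to shave a little off the parent value. The forecaster concluded that the transition state would be early.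

Now the calculation. Energies are given in electronic energy at ωB97M-V/def2-TZVP//B3LYP-D3(BJ)/def2-SVP in the gas phase and a barrier is counted from the reactant at its lowest located minimum, unless something else is named. The energy of the whole step comes next, and the calculation gives a reaction energy that comes to -2.4 kcal/mol between the separate, relaxed molecules of the two sides, in electronic energy at ωB97M-V/def2-TZVP//B3LYP-D3(BJ)/def2-SVP in the gas phase. The path from the reactant to these products crosses a barrier that comes to 31.7 kcal/mol above the reactant at its lowest located minimum, in electronic energy at ωB97M-V/def2-TZVP//B3LYP-D3(BJ)/def2-SVP in the gas phase. The blind forecast of 30.0 kcal/mol for the barrier in electronic energy above the reactant at its lowest located minimum at ωB97M-V/def2-TZVP//B3LYP-D3(BJ)/def2-SVP in the gas phase was 1.7 kcal/mol too low, which counts as a hit.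

The geometry is the next question, taken bond by bond. On the methylene side, the path opens with C7-C1 measuring 1.57 Å at the reactant end of the path and reaches C7-C1 measuring 1.94 Å at the transition state. The forecast of 2.15 Å for C7-C1 was 0.21 Å too long. On the side of the aryl-bearing carbon, the path opens with C9-C5 measuring 1.59 Å at the reactant end of the path and reaches C9-C5 measuring 2.27 Å at the transition state. The forecast of 2.35 Å for C9-C5 was 0.08 Å too long, which counts as a hit.

Next comes the motion that carries the molecule across the saddle point, which has a single imaginary frequency of 565i cm-1. C7-C1 makes up 69% of the stretching of the two breaking bonds in the imaginary mode, and C9-C5 makes up 31% of the stretching of the two breaking bonds in the imaginary mode. Along the path the bonds change in one stage.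

The electronic structure at the saddle point is the last thing to read. By bond order is meant the Wiberg bond order in the IAO basis, by charge the IAO charge, at B3LYP-D3(BJ)/def2-SVP. The two bonds that break open this count, with a bond order of 0.57 for C7-C1 at the transition state and a bond order of 0.37 for C9-C5. The ring carbons are the next to read. Around C7 the frame has a bond order of 1.16 for C7-C11 and a bond order of 1.17 for C7-C3. Around C9 it has a bond order of 1.23 for C8-C9 and a bond order of 1.23 for C9-C6. The two etheno bridges show a bond order of 1.67 for C11-C8 and a bond order of 1.66 for C6-C3. The alkene end of the molecule remains, and there the calculation has a bond order of 1.34 for C5-C1.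

How far have the breaking bonds come? C7-C1 has covered 40% of the way to its product bond order, and C9-C5 has covered 59% of the way to its product bond order. The two breaking bonds have made 50% of their change in bond order on average. The blind forecast that the transition state would be early does not hold: this is a central transition state.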